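Which carbon of the triple bond in `CC(C)[C:2]#[C:3]C` ends up joined to the oxygen of `C1C[N+:7]([O-:8])=[CH:9]C1`?

Let us read the two molecules off the board. The nitrone is a ring of five atoms. N7 carries the formal positive charge, O8 carries the formal negative charge, and C9 is the ring carbon double-bonded to N7. In the alkyne, C2 bears the isopropyl group and C3 bears the methyl group. We have two reacting ends on each molecule, C9 and O8 on one side, C2 and C3 on the other, and there are exactly two ways to pair them.

Here is one pairing: `C1C[N+:7]([O-:8])=[CH:9]C1.CC(C)[C:2]#[C:3]C>>CC(C)[C:2]1=[C:3](C)[C@H:9]2CCC[N:7]2[O:8]1`. On path 1, C9-C3 forms and O8-C2 forms. The oxygen lands on the carbon with the isopropyl group, C9 takes the carbon with the methyl group, and the product is `CC1=C(C(C)C)ON2CCC[C@H]12`.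

The other pairing crosses them over: `C1C[N+:7]([O-:8])=[CH:9]C1.CC(C)[C:2]#[C:3]C>>CC(C)[C:2]1=[C:3](C)[O:8][N:7]2CCC[C@H:9]21`. On path 2, C9-C2 forms and O8-C3 forms, and the product is `CC1=C(C(C)C)[C@@H]2CCCN2O1`, with the oxygen on the carbon that bears the methyl group.

Both products keep the old ring and gain a new ring of five atoms, built from O8, N7, C9, C2 and C3. C9-N7 drops to a single bond on either path, and the triple bond ends as a double bond. What separates the two drawings is which alkyne carbon meets which end of the nitrone.

Three questions now stand on the board. How far have the two new bonds come at each transition state? What barrier does each path show? And can we name anything that sets the two transition states apart?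

We start with the bonds. Bond orders are Wiberg bond orders in the IAO basis, at B3LYP-D3(BJ)/def2-SVP. We take the paths one at a time. C9-C3 stands at 34% of its change in bond order at the transition state of path 1, and O8-C2 stands at 30% of its change in bond order. On the crossed pairing, C9-C2 stands at 34% of its change in bond order at the transition state of path 2, and O8-C3 stands at 29% of its change in bond order.

Now the heights of the two saddle points. The level is ωB97M-V/def2-TZVP//B3LYP-D3(BJ)/def2-SVP in the gas phase, the energies are given in electronic energy and a barrier is counted from the separated molecules, unless something else is named. Setting the two paths side by side on the board, the barrier in electronic energy above the separated molecules at ωB97M-V/def2-TZVP//B3LYP-D3(BJ)/def2-SVP in the gas phase on path 1, 13.8 kcal/mol, and that on path 2, 14.7 kcal/mol, are about the same. The gap between them is worth writing out: the barrier in electronic energy above the separated molecules at ωB97M-V/def2-TZVP//B3LYP-D3(BJ)/def2-SVP in the gas phase of path 2 and that of path 1 lie 0.9 kcal/mol apart, which counts as about the same. Path 1 and path 2 lie too close to name a winner.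

What can we say about the two transition states themselves? The two paths are about the same in the mean share of their change in bond order that the two forming bonds have made and the synchronicity, all at the transition state. Which of the two new bonds on path 1 has come further? C9-C3 and O8-C2 are about equally far along at the transition state of path 1. And where do the saddle points stand on the way from the molecules to the products? The transition state is early in both paths.

The drawn products differ in one thing, the carbon that carries the oxygen: the isopropyl carbon in one, the methyl carbon in the other. What do those two products hold in energy? For this pair, the reaction energy in electronic energy between the separate, relaxed molecules of the two sides at ωB97M-V/def2-TZVP//B3LYP-D3(BJ)/def2-SVP in the gas phase on path 1, -49.3 kcal/mol, is lower than that on path 2, -48.1 kcal/mol. Finally we write a second pair of barriers on the board, and the barrier in electronic energy above the separated molecules at B3LYP-D3(BJ)/def2-SVP in the gas phase on path 1, 8.9 kcal/mol, is lower than that on path 2, 10.0 kcal/mol.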